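`[H]/N=[C:7](/C)[C:9](=C)/[N:8]=[N:3]/N`

An imine group and a methyl group sit on C7, a methylene end sits on the neighbouring C9, and an amino group sits on N3, in the reaction as drawn: `[H]/N=[C:7](/C)[C:9](=C)/[N:8]=[N:3]/N>>[H]/N=[C:7](/C)[N:3](N)[N:8]=[C:9]=C`. Its class: steps of two public data sets, computed anew, in which bonds between the same elements form, break and change their order in the same pattern. The reactant is an open chain without a ring. Its backbone runs from the imine nitrogen, which bears one hydrogen, through C7 and C9 to N8 and N3, and ends at the amino nitrogen. C7 is the imine carbon: it holds a double bond to that nitrogen and single bonds to the methyl carbon and to C9. C9 is an alkene carbon, joined by a double bond to the methylene end and by single bonds to C7 and N8. N8 and N3 share a double bond, and N8 carries no substituent beyond C9 and N3. The reacting atoms are thus four neighbours in one row, C7, C9, N8 and N3, with the imine and methyl groups at one end and the amino group at the other. In this step C7 with both of its groups passes from C9 to N3, two atoms along the chain. C9-C7 breaks and C7-N3 forms, so one bond is lost and one is new. C9-N8 rises to a double bond, and N8-N3 drops to a single bond. At the saddle point C7, C9, N8 and N3 form a ring of four atoms. In the product N3 bears C7, N8 and the amino group, and C9 carries two double bonds, one to N8 and one to the methylene end, a ketenimine unit. Electronic energies in the gas phase, barriers from the minimum at the reactant end of the path; both levels on geometries from B3LYP-D3(BJ)/def2-SVP. At B3LYP/def2-SVP this step's barrier is 77.6 kcal/mol, at B3LYP-D3(BJ)/def2-SVP 76.9 kcal/mol: a move by -0.7 kcal/mol. Eight of ten of the 30 steps of its class computed alike show a move between -1.1 kcal/mol and +0.3 kcal/mol, with a median of -0.5 kcal/mol: this step lies inside that span. A small median move, -0.5 kcal/mol: what counts on a next step of this class computed alike is the allowance, 0.8 kcal/mol around the barrier at B3LYP/def2-SVP with the median added: it held in eight of ten or more of these steps. For this step the sum is 77.1 kcal/mol and the barrier at B3LYP-D3(BJ)/def2-SVP 76.9 kcal/mol: 0.2 kcal/mol apart, within the allowance; taken as it is, the barrier at B3LYP/def2-SVP misses that at B3LYP-D3(BJ)/def2-SVP by 0.7 kcal/mol; this step is one of the 30 steps counted.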